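`C/[C:2](C(=O)C(F)(F)F)=[S+:4]\[O-:6].FC[C:7]#[CH:9]`

The bonds to be made are C2-C7 and O6-C9, in the reaction `C/[C:2](C(=O)C(F)(F)F)=[S+:4]\[O-:6].FC[C:7]#[CH:9]>>C[C@:2]1(C(=O)C(F)(F)F)[S:4][O:6][CH:9]=[C:7]1CF`. The step drawn here, read from left to right, is a 1,3-dipolar cycloaddition of a sulfine (a thiocarbonyl oxide) to an alkyne. This sulfine has two forms, and this step starts from the one with the larger group on carbon across from the oxygen; its barrier and reaction energy count from that form alone.

Read the left side atom by atom. C2 carries a methyl group and a trifluoroacetyl group, and a double bond joins it to S4, which bears a formal positive charge. S4 holds O6, which bears a formal negative charge. In the alkyne, a triple bond joins C7 and C9; C7 carries the fluoromethyl group and C9 carries a hydrogen. The two partners join into one molecule, and no atom is lost. The drawn product `C[C@:2]1(C(=O)C(F)(F)F)[S:4][O:6][CH:9]=[C:7]1CF` holds a ring of five atoms. In that ring C2-S4 is drawn as a single bond and C7-C9 as a double bond. The methyl group and the trifluoroacetyl group stay on C2, and the fluoromethyl group stays on C7.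

For the numbers along the path, unless something else is named, an energy here is an electronic energy at B3LYP-D3(BJ)/def2-SVP in the gas phase and a barrier is counted from the complex of the two partners. For the bonds, by bond order is meant the Wiberg bond order in the IAO basis. The path has a single stage.

Now follow the atoms from the reactant end toward the product end. Where on that path does the transition state lie? The transition state comes at 39% of the stretch of the path in which the bonds change. At that point the atoms to watch are C2 and C7, and O6 and C9: once 39% of the stretch of the path in which the bonds change lies behind, the electronic energy at B3LYP-D3(BJ)/def2-SVP in the gas phase has come to 21.0 kcal/mol above the complex of the two partners; C2-C7 measures 2.28 Å (bond order 0.31), O6-C9 measures 2.04 Å (0.36).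

That leaves the height of the saddle point itself. How high is it? The calculation finds a 21.0 kcal/mol barrier above the complex of the two partners, in electronic energy at B3LYP-D3(BJ)/def2-SVP in the gas phase, set beside a 28.7 kcal/mol barrier above the complex of the two partners, in electronic energy at ωB97M-V/def2-TZVP//B3LYP-D3(BJ)/def2-SVP in the gas phase.

The two forming bonds are C2-C7 and O6-C9, and each joins a carbon of the alkyne to one end of the three-atom unit C2, S4, O6. How far have they come at the transition state? The two forming bonds have made 32% of their change in bond order at the transition state, on average: by that measure (under 40% early, over 60% late) it is early; where it lies on the way, in per cent of the stretch, is another measure.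

C2-C7 and O6-C9 are each drawn as a single bond in the product. Those two bonds are the ones to look at once more: once 97% of the stretch of the path in which the bonds change lies behind, the electronic energy at B3LYP-D3(BJ)/def2-SVP in the gas phase has come to 31.8 kcal/mol below the complex of the two partners; C2-C7 measures 1.64 Å (bond order 0.91), O6-C9 measures 1.39 Å (1.04).

At 97% of that stretch the path is not yet at its end: the energy there lies 18.0 kcal/mol above the minimum at the product end of the path. The step has a reaction energy of -49.8 kcal/mol between the minima at the two ends of the path, in electronic energy at B3LYP-D3(BJ)/def2-SVP in the gas phase. Oxidised sulfur needs a larger basis than def2-SVP. On the same geometries the more reliable ωB97M-V/def2-TZVP gives this step a reaction energy of -42.8 kcal/mol.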